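Notes to self on the triazane fragmentation `CC[N:4]([NH2:7])[NH:6][CH:2](C)[CH3:1]>>[H]/[N:6]=[CH:2]/C.[H]/[N:7]=[N:4]\CC.[CH4:1]`. Start with what the drawing of `CC[N:4]([NH2:7])[NH:6][CH:2](C)[CH3:1]` shows. N4 is the middle nitrogen of a chain of three; it carries an ethyl group, the terminal amino nitrogen N7 and the nitrogen N6. N7 bears H7. N6 is bound to C2, an isopropyl carbon with two methyl groups, one of which is C1. Going round from H7 through N7, N4, N6 and C2 to C1 gives the six reacting atoms, and at the transition state they form a ring of six.

The bookkeeping from the drawn structures: N7-H7 breaks, N4-N6 breaks, C2-C1 breaks, and C1-H7 forms. N4-N7 rises to a double bond, which gives the diazene `[H]/[N:7]=[N:4]\CC`. C2-N6 rises to a double bond, which gives the imine `[H]/N=C/C`. C1 leaves with H7 as methane.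

What would one expect from the structures alone? The forecaster reasoned that cleaving a carbon-carbon single bond and delivering a hydrogen to a saturated carbon should cost a great deal, so it expected a high barrier. The forecaster judged N4-N6 to be the weakest link. It reasoned that the heavy-atom breaking, the C2-C1 stretch included, should run ahead of the hydrogen transfer. The forecaster thought that C1 would accept H7 only once the methyl carbon had become carbanion-like. It expected a transition state near the middle of the path, and it pictured the path as two stages within one barrier.

Now the calculation, walked from the reactant end. Two conventions to fix for later reading: by bond order is meant the Wiberg bond order in the IAO basis, and what follows is electronic energy at B3LYP-D3(BJ)/def2-SVP in the gas phase wherever nothing else is named, with each barrier counted from the minimum at the reactant end of the path.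

At the start of the stretch the thing to check is where H7 stands relative to C1 and how long the two heavy-atom bonds are. 1% into the stretch of the path in which the bonds change, the electronic energy at B3LYP-D3(BJ)/def2-SVP in the gas phase stands at 26.6 kcal/mol above the minimum at the reactant end of the path; C1-H7 is 2.16 Å long (bond order 0.01), N7-H7 is 1.01 Å long (0.90), N4-N6 is 1.63 Å long (0.87), C2-C1 is 1.70 Å long (0.95).

Next question: where on this stretch is the top? In the calculation, the transition state lies at 62% of the stretch of the path in which the bonds change. The top of the path comes out as a barrier of 75.5 kcal/mol in electronic energy above the minimum at the reactant end of the path at B3LYP-D3(BJ)/def2-SVP in the gas phase. A single-point energy on the same geometry yields a barrier of 86.2 kcal/mol in electronic energy above the minimum at the reactant end of the path at ωB97M-V/def2-TZVP//B3LYP-D3(BJ)/def2-SVP in the gas phase. On the height, the blind forecast of 50.0 kcal/mol for the barrier in electronic energy above the minimum at the reactant end of the path at B3LYP-D3(BJ)/def2-SVP in the gas phase lies 25.5 kcal/mol under the calculated value.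

Where the saddle point sits among the bond changes is a separate matter: the blind forecast that the transition state would be central holds: judged by how far the bond changes have come, the transition state is central.

How do the four bonds share out the stretch? For the two heavy-atom bonds, N4-N6 reaches half of its change at 49% of the stretch of the path in which the bonds change, and C2-C1 reaches half of its change at 53% of that stretch. Along the path N4-N6 and C2-C1 change together. For the two bonds to H7, N7-H7 reaches half of its change at 69% of the stretch of the path in which the bonds change, and C1-H7 reaches half of its change at 70% of that stretch. At the top itself, at the transition state, N4-N6 is further along than N7-H7, and at the transition state, C2-C1 is further along than C1-H7. Now the sequence. The blind forecast that C2-C1 would change before C1-H7 along the path holds: along the path C1-H7 lags behind C2-C1.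

Past the top, look at H7 again: which of its two partners has it, and what remains of N4-N6 and C2-C1? 76% into the stretch of the path in which the bonds change, the electronic energy at B3LYP-D3(BJ)/def2-SVP in the gas phase stands at 59.1 kcal/mol above the minimum at the reactant end of the path; C1-H7 is 1.19 Å long (bond order 0.73), N7-H7 is 1.52 Å long (0.19), N4-N6 is 2.12 Å long (0.16), C2-C1 is 2.43 Å long (0.08).

Last item, the number of stages. The blind forecast that the path would run in two stages does not hold: the path has a single stage.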